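`COC[NH2+:5][BH3-:4].Clc1ccc([N:2]=[CH2:1])cc1`

H5-N2 and H4-C1 have to form, H5-N5 and B4-H4 have to break: that is what `COC[NH2+:5][BH3-:4].Clc1ccc([N:2]=[CH2:1])cc1>>COC[NH:5][BH2:4].Clc1ccc([NH:2][CH3:1])cc1` asks of me. I read the left side. In `[BH3-:4][NH2+:5]COC` B4 is bonded to N5. B4 holds H4 and two further hydrogens. N5 holds H5, a second hydrogen and the carbon of the methoxymethyl group. N5 carries the formal plus charge, B4 the formal minus charge. In `[CH2:1]=[N:2]c1ccc(Cl)cc1` C1 is a methylene end, double-bonded to N2, and N2 stands on a benzene ring with a chlorine para to it. So H5 has to go from N5 to N2, and H4 from B4 to C1. Two hydrogens, two old partners, two new partners. I keep them apart. C1-N2 drops to a single bond. Now the right side: `[BH2:4][NH:5]COC` and `[CH3:1][NH:2]c1ccc(Cl)cc1`. There B4 holds two hydrogens and N5 holds one. C1 carries three hydrogens and N2 carries the former H5. The methoxymethyl group stays on N5 and the ring stays on N2. That settles the drawing.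

The step drawn here, read from left to right, is a transfer of two hydrogens from an amine borane to an imine.

Now I walk the path. Energies are given in electronic energy at B3LYP-D3(BJ)/def2-SVP in the gas phase and a barrier is counted from the complex of the two partners, unless something else is named. The bond orders are of Wiberg's kind, in the IAO basis. H5 and H4 are the atoms I watch. Once 2% of the stretch of the path in which the bonds change lies behind, the electronic energy at B3LYP-D3(BJ)/def2-SVP in the gas phase has come to 4.8 kcal/mol above the complex of the two partners; H5-N2 measures 1.80 Å (bond order 0.10), H4-C1 measures 2.06 Å (0.06), H5-N5 measures 1.04 Å (0.80), B4-H4 measures 1.23 Å (0.90).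

Where does the transition state lie? 47% of the stretch of the path in which the bonds change lies before the transition state. How far have the four bonds got there? At the transition state the four forming and breaking bonds stand, on average, at 42% of their change in bond order; under 40% counts as early and over 60% as late, so it is central; the per cent of the stretch measures something else, the place on the way. How high is the climb? I get a barrier of 13.6 kcal/mol above the complex of the two partners, in electronic energy at B3LYP-D3(BJ)/def2-SVP in the gas phase. Beside it stands a barrier of 19.1 kcal/mol above the complex of the two partners, in electronic energy at ωB97M-V/def2-TZVP//B3LYP-D3(BJ)/def2-SVP in the gas phase.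

Now H5. Do H5-N5 and H5-N2 change together, or one after the other? Along the path H5-N5 and H5-N2 change together. H5-N5 has made half of its change by 53% of the stretch of the path in which the bonds change, and H5-N2 has made half of its change by 53% of that stretch. Along the path the bonds change in one stage.

What of H4? How do B4-H4 and H4-C1 compare at the transition state? At the transition state, B4-H4 and H4-C1 are about equally far along. And how does H4-C1 compare with H5-N2 there? H4-C1 is further along than H5-N2 at the transition state. Which stands further there, B4-H4 or H5-N5? At the transition state, H5-N5 is less advanced than B4-H4.

I look at H5-N2 and H4-C1 once more, and at the two bonds that break. Once 96% of the stretch of the path in which the bonds change lies behind, the electronic energy at B3LYP-D3(BJ)/def2-SVP in the gas phase has come to 13.4 kcal/mol below the complex of the two partners; H5-N2 measures 1.02 Å (bond order 0.87), H4-C1 measures 1.11 Å (0.87), H5-N5 measures 2.14 Å (0.03), B4-H4 measures 1.90 Å (0.07).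

From the point at 96% of that stretch the energy has 14.8 kcal/mol yet to fall to the minimum at the product end of the path. The calculation gives a reaction energy that comes to -28.2 kcal/mol between the minima at the two ends of the path, in electronic energy at B3LYP-D3(BJ)/def2-SVP in the gas phase.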